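Reading this as someone who makes such compounds, I start where the forecaster started: with the drawn structures, the bonds that change, the level and the medium, and with no number from the calculation. The barrier, the distances and the shape of the transition state were all hidden. The step as drawn is `FC(F)(F)[C:2]1=[C:6](C(F)(F)F)[C@:8]2(C3CC3)O[C@H:1]1[CH:3]=[CH:4]2>>FC(F)(F)[c:2]1[c:6](C(F)(F)F)[c:8](C2CC2)o[cH:1]1.[CH:4]#[CH:3]`.

The step drawn here, read from left to right, is a retro-Diels-Alder loss of an alkyne from a 7-oxanorbornadiene to a furan.

Look at the starting bicycle. C1 and C8 are the two bridgeheads, and the oxygen links them across the top. C1 carries a hydrogen, while C8 carries a cyclopropyl group and no hydrogen. C2 and C6 are joined by a double bond, and each carries a trifluoromethyl group. C3 and C4 make up the other two-carbon bridge, joined by a double bond and carrying only hydrogens. C8-C4 and C1-C3 are the two bonds that break. C3 and C4 leave as acetylene, and the five-membered ring left behind, made of C1, C2, C6, C8 and the oxygen, is the furan.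

The forecaster argued that the two breaking bonds were not equivalent. It reasoned that the cyclopropyl group on C8 could donate into any positive character developing at that carbon. From that the forecaster expected C8-C4 to be the longer of the two at the transition state. It judged that the bridge bonds would need to stretch only until the cyclic overlap of six electrons was established. The forecaster pictured a transition state that would be central, resembling neither the reactant nor the products. For the height of the barrier, the forecaster weighed the gain of forming the furan and freeing a small stable molecule against two costs. It thought the two trifluoromethyl groups would reduce the driving force by pulling electrons from the new ring. It also judged that acetylene would be an unactivated partner that raised the cost further.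

Now to the optimised structures, beginning with the two bonds that must go. The calculation has C8-C4 at 1.55 Å at the reactant end of the path and C1-C3 at 1.55 Å. The saddle point between reactant and products carries a single imaginary frequency of 568i cm-1. At the C8 end of the departing bridge, the structure shows C8-C4 at 2.17 Å at the transition state; the forecast of 2.28 Å for C8-C4 came out 0.11 Å too long, which counts as a hit. At the C1 end there is C1-C3 at 2.09 Å; the forecast of 2.15 Å for C1-C3 came out 0.06 Å too long, which counts as a hit. Setting the two distances side by side, C8-C4 at the transition state, 2.17 Å, is longer than C1-C3, 2.09 Å. The motion across the saddle point can be split between the same two bonds: of the stretching of the two breaking bonds in the imaginary mode, C8-C4 makes up 44%.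

Distances are only part of the story for a chemist who wants to know how far the bonding has shifted, and by bond order is meant the Wiberg bond order in the IAO basis, by charge the IAO charge, at B3LYP-D3(BJ)/def2-SVP. For the two bonds on their way out, the calculation shows C8-C4 with a bond order of 0.37 at the transition state and C1-C3 with a bond order of 0.42. Around the ring that becomes the furan stand C8-C6 with a bond order of 1.25, C2-C1 with a bond order of 1.27 and C6-C2 with a bond order of 1.47. The departing pair of carbons has C3-C4 with a bond order of 2.47. Measured against the whole change, C8-C4 has made 62% of its change in bond order, and C1-C3 has made 57% of its change in bond order. The two breaking bonds have made 59% of their change in bond order on average. C8-C4 and C1-C3 are about equally far along at the transition state. The blind forecast that the transition state would be central holds: the transition state is central. The path runs in one stage.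

That leaves the energy, the figure a chemist planning this step cares about. The level is PBE0-D3(BJ)/def2-SVP//B3LYP-D3(BJ)/def2-SVP in the gas phase and the energies are given in electronic energy, unless something else is named; a barrier is counted from the minimum at the reactant end of the path. The balance of the whole step is a reaction energy in electronic energy between the minima at the two ends of the path at PBE0-D3(BJ)/def2-SVP//B3LYP-D3(BJ)/def2-SVP in the gas phase that comes to 17.2 kcal/mol. For the climb itself, the calculation arrives at a 40.6 kcal/mol barrier in electronic energy above the minimum at the reactant end of the path at PBE0-D3(BJ)/def2-SVP//B3LYP-D3(BJ)/def2-SVP in the gas phase. The blind forecast of 30.0 kcal/mol for the barrier in electronic energy above the minimum at the reactant end of the path at PBE0-D3(BJ)/def2-SVP//B3LYP-D3(BJ)/def2-SVP in the gas phase came out 10.6 kcal/mol too low.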